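`CN(C)[C:7](=[CH2:2])[O:8][CH2:9]/[CH:6]=[CH:4]/CC#N`

The bond to be made is C2-C4 and the bond to be broken is O8-C9, in the reaction as drawn: `CN(C)[C:7](=[CH2:2])[O:8][CH2:9]/[CH:6]=[CH:4]/CC#N>>CN(C)[C:7]([CH2:2][C@@H:4](CC#N)[CH:6]=[CH2:9])=[O:8]`.

The step drawn here, read from left to right, is a Claisen-type [3,3]-sigmatropic rearrangement of an allyl vinyl or allyl aryl ether, sulfide or amine.

What is the reactant, `[CH2:2]=[C:7]([O:8][CH2:9]/[CH:6]=[CH:4]/CC#N)N(C)C`? It is an open chain with no ring and no formal charge. C7 carries three things: a dimethylamino group, the methylene carbon C2 by a double bond, and the ether oxygen O8. From O8 the chain runs to the methylene carbon C9 and on to C6, which is joined to C4 by a double bond drawn trans. C4 holds one hydrogen and a cyanomethyl group, and the cyano group stands outside the reacting atoms.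

Which atoms react? Six stand in a row: C2, C7, O8, C9, C6 and C4. The new bond joins the two ends of this row, and the bond that breaks lies in its middle. At the saddle point these six atoms form a ring, in the shape of a chair.

What becomes of the bonds between them? C7-O8 rises to a double bond, and C9-C6 rises to a double bond. C2-C7 drops to a single bond, and C6-C4 drops to a single bond.

What is new in the product, `[CH2:9]=[CH:6][C@H:4](CC#N)[CH2:2][C:7](=[O:8])N(C)C`? C7 is now the carbonyl carbon of a dimethylamide group, and C2 is a methylene linking it to C4. C4 is a stereocentre that bears a hydrogen, the cyanomethyl group and a vinyl group made of C6 and the terminal methylene C9.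

On geometries from B3LYP-D3(BJ)/def2-SVP throughout: electronic energies in the gas phase, with barriers from the reactant at its lowest located minimum. -0.4 kcal/mol: by so much this step's barrier moves from B3LYP-D3(BJ)/def2-SVP, 18.2 kcal/mol, to B3LYP-D3(BJ)/def2-TZVP, 17.8 kcal/mol. In its class, 2,091 steps computed alike, the same change comes to -1.3 kcal/mol in the median and to between -2.2 kcal/mol and -0.1 kcal/mol in eight of ten: this step lies inside that span. In eight of ten or more of these steps the class's median, added to the barrier at B3LYP-D3(BJ)/def2-SVP, gave the barrier at B3LYP-D3(BJ)/def2-TZVP to within 1.2 kcal/mol: on a next step of the class computed alike allow for that much. Held against this step: the sum, 16.9 kcal/mol, lies 0.9 kcal/mol from the barrier at B3LYP-D3(BJ)/def2-TZVP, 17.8 kcal/mol: inside the allowance.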